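Bonds to make and break, by atom label, read straight off the drawing: `C1CC1[N+:8](=[CH2:4])[O-:2].CN(C)[CH:5]=[CH2:6]>>CN(C)[C@H:5]1[O:2][N:8](C2CC2)[CH2:4][CH2:6]1`. As drawn, from left to right, this step is a 1,3-dipolar cycloaddition of a nitrone to an alkene. C4-C6 forms and O2-C5 forms. C4-N8 drops to a single bond, and C6-C5 drops to a single bond. On the nitrone, C4 is a methylene end doubly bonded to N8. N8 carries the formal positive charge and a cyclopropyl group, and O2, singly bonded to N8, carries the formal negative charge. The alkene has a dimethylamino group and one hydrogen on C5, while C6 is its methylene end. The product has one five-membered ring running O2, N8, C4, C6, C5, and it carries no formal charges. In that ring C5 bears O2, the dimethylamino group and one hydrogen, and it is drawn as a stereocentre. C4 and C6 are now two linked methylene units. At the saddle point the reacting atoms form a ring of five atoms, and the arrangement is exo, with dimethylamino as the reference group. As its zero a barrier has the separated molecules; all barriers rest on electronic energies from B3LYP-D3(BJ)/def2-SVP; a solvent model enters by single points alone, on the geometries optimised in the gas phase. In the gas phase this step's barrier is 5.7 kcal/mol; in a conductor-like polarizable continuum model of acetonitrile it is 7.9 kcal/mol: a change of +2.2 kcal/mol. Looking at all 489 counted steps of this class, eight of ten shifts lie from +1.6 kcal/mol to +4.4 kcal/mol, around a median of +3.0 kcal/mol; this step is one of the counted; it lies within that span. When a further step of the class is taken up, add 3.0 kcal/mol to the value in the gas phase, and the result estimates that step's barrier in the conductor-like model of acetonitrile; the margin on that is 1.4 kcal/mol (so far does the span reach from its median); the margin is as wide as the shift scatters in the class and says nothing of a model's accuracy. With this step's own numbers the rule reads 5.7 kcal/mol plus 3.0 kcal/mol, or 8.7 kcal/mol; computed in the conductor-like model of acetonitrile, the barrier is 7.9 kcal/mol; the gap, 0.8 kcal/mol, lies inside the margin; the barrier in the gas phase, left as it is, lies 2.2 kcal/mol from the value computed in the conductor-like model of acetonitrile.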